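Start with the drawing, and with which groups sit on or next to the reacting atoms: `C/[N:9]=[CH:2]/[CH:6]=[C:5](/c1ccc(Cl)cc1)[O:4][C:1](C)=O>>C[N:9](/[CH:2]=[CH:6]\[C:5](c1ccc(Cl)cc1)=[O:4])[C:1](C)=O`. As drawn, from left to right, this step is a 1,5-shift of an acyl group from oxygen to nitrogen. What sits on the nitrogen? In the reactant, on the left, N9 carries a methyl group and a double bond to C2, the carbon of an imine, which bears one hydrogen. And next to the oxygen? O4 is the bridge between C5 and C1, and C1 is the carbonyl carbon of an acetyl group, with a methyl group and a carbonyl oxygen of its own. C5 bears a para-chlorophenyl ring and a double bond to C6, and C6 bears one hydrogen and a single bond to C2. You are looking at an open chain of N9, C2, C6, C5 and O4, with an imine at one end and an enol ester at the other, and no atom in it has a formal charge. What do you find on the right? The product has an amide at the N9 end and an aryl ketone at the O4 end, and it has no formal charge either. Which bonds are new, and which are gone? N9-C1 forms and O4-C1 breaks: C1 leaves O4 and passes to N9, and N9 now holds the methyl carbon, C2 and C1 by single bonds. Inside the chain, as drawn, N9-C2 drops to a single bond, C2-C6 rises to a double bond, C6-C5 drops to a single bond and C5-O4 rises to a double bond.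

Each reaction energy is taken between the reactant and the product, each at its lowest located minimum; both levels are run on one set of geometries, from B3LYP-D3(BJ)/def2-SVP; the energies are electronic, in the gas phase. This step's reaction energy reads -12.7 kcal/mol at B3LYP-D3(BJ)/def2-SVP and -9.8 kcal/mol at ωB97M-V/def2-TZVP; the shift is +2.9 kcal/mol. For this class (156 counted steps), the shift has its median at +2.6 kcal/mol; +0.7 kcal/mol to +3.4 kcal/mol holds eight of ten; among those counted, this step lies inside that span. On a further step of the class, the reaction energy at ωB97M-V/def2-TZVP is estimated as the one at B3LYP-D3(BJ)/def2-SVP plus 2.6 kcal/mol, give or take 1.9 kcal/mol (how far that span reaches from its median); the margin tells how well the one level can stand in for the other in this class, not how accurate either is. Applied to this step, the rule turns -12.7 kcal/mol into -10.1 kcal/mol (plus 2.6 kcal/mol); the value computed at ωB97M-V/def2-TZVP is -9.8 kcal/mol, a gap of 0.3 kcal/mol, inside the margin.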